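`C[C:7]#[N+:3][O-:5].C[C:1](C)=[N:2]C(F)(F)F`

Five reacting atoms form the ring at the saddle point of this step, C7, N3, O5, C1 and N2, and the reaction as drawn is `C[C:7]#[N+:3][O-:5].C[C:1](C)=[N:2]C(F)(F)F>>C[C:7]1=[N:3][O:5][C:1](C)(C)[N:2]1C(F)(F)F`. As drawn, from left to right, this step is a 1,3-dipolar cycloaddition of a nitrile oxide to an imine.

Start with the nitrile oxide, `C[C:7]#[N+:3][O-:5]`. It offers a chain of three atoms: C7 carries a methyl group and is triple-bonded to N3, N3 bears the formal positive charge, and O5, at the end of the chain, bears the formal negative charge. The imine is `C[C:1](C)=[N:2]C(F)(F)F`. C1 carries two methyl groups and no hydrogen, and it is double-bonded to N2, which carries a trifluoromethyl group.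

Two bonds form between the molecules. C7-N2 forms, joining the nitrile oxide carbon to the imine nitrogen. O5-C1 forms, joining the oxygen to the imine carbon. Each end of the three-atom chain thus takes one end of the imine double bond. C7-N3 drops from a triple to a double bond, and N2-C1 drops to a single bond. N3 and O5 stay joined by a line drawn single on both sides, and the drawn formal charges on those two atoms are gone. No atom is lost along the way.

The product, `C[C:7]1=[N:3][O:5][C:1](C)(C)[N:2]1C(F)(F)F`, has a new five-membered ring. Its one ring double bond runs from C7 to N3. C1 now bears O5 and N2 beside its two methyl groups, and N2 now bears three carbon neighbours.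

Counted from the separated molecules; in this class two molecules meet at the saddle point; all at B3LYP-D3(BJ)/def2-SVP in the gas phase, the geometries and harmonic frequencies too. Vibrations keep half a quantum each even at absolute zero: the zero-point energy; its change on the way to the saddle point goes into the barrier. The barrier goes from 5.5 kcal/mol in electronic energy to 6.6 kcal/mol with zero-point energy: by +1.1 kcal/mol. In the 57 reactions counted for this class the median correction is +0.8 kcal/mol, four in five from +0.5 kcal/mol to +1.4 kcal/mol. For a further reaction of the class: its electronic barrier plus 0.8 kcal/mol, margin 0.6 kcal/mol: enough in at least four of five counted reactions. 5.5 kcal/mol plus 0.8 kcal/mol makes 6.3 kcal/mol; computed: 6.6 kcal/mol; the gap, 0.3 kcal/mol, lies inside the margin.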